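`C[C@@:2]12C[C@@H](C3CCC3)[C@@H:6]([N:7]=[N:8]1)[N:9]=[N:5]2`

I start at the two bridgeheads. C2 carries a methyl group and C6 carries a hydrogen. C2 is also bonded to a methylene group. Next to that methylene sits the carbon with the cyclobutyl group, and that carbon is bonded to C6. So three bridges link C2 and C6: this two-carbon bridge, the azo bridge of N7 and N8, and the azo bridge of N5 and N9. Any two of the bridges close a six-membered ring.

Now the bonds. I take the list one bond at a time. C2-N5 breaks. N9-C6 breaks. These are the only two bonds that break, and N5 and N9 leave as dinitrogen. C2-N8 rises to a double bond. C6-N7 rises to a double bond. N7-N8 drops to a single bond. N5-N9 rises to a triple bond. What stays behind is the six-membered ring `C[C:2]1=[N:8][N:7]=[CH:6][C@H](C2CCC2)C1`.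

Before any number, I set down what was expected from these structures. The forecaster reasoned that losses of dinitrogen set up to give a conjugated ring should be among the easiest cycloreversions. It guessed a barrier to match. The forecaster reasoned that the methyl group on C2 would stabilize any partial radical or cationic character as C2-N5 lengthened. It concluded that C2-N5 would run ahead of N9-C6. The forecaster judged that a strongly exothermic step should reach an early transition state. The forecaster expected a path in one stage, with no intermediate or shoulder.

Now I turn to the calculation. I need its conventions first. Barriers are counted from the minimum at the reactant end of the path; unless something else is named they are given in electronic energy, in the gas phase, at B3LYP-D3(BJ)/def2-SVP. Bond orders are Wiberg bond orders in the IAO basis.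

Where does the transition state lie? The transition state comes at 30% of the stretch of the path in which the bonds change. I look at the two breaking bonds at that point. At 30% of the stretch of the path in which the bonds change the electronic energy at B3LYP-D3(BJ)/def2-SVP in the gas phase is 9.9 kcal/mol above the minimum at the reactant end of the path, with C2-N5 at 1.84 Å (bond order 0.53), N9-C6 at 1.79 Å (0.58).

How high is that point? The climb comes out as a barrier in electronic energy above the minimum at the reactant end of the path at B3LYP-D3(BJ)/def2-SVP in the gas phase that comes to 9.9 kcal/mol. Beside it stands a barrier in electronic energy above the minimum at the reactant end of the path at ωB97M-V/def2-TZVP//B3LYP-D3(BJ)/def2-SVP in the gas phase that comes to 12.8 kcal/mol.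

Now the height. The blind forecast of 21.0 kcal/mol for the barrier in electronic energy above the minimum at the reactant end of the path at B3LYP-D3(BJ)/def2-SVP in the gas phase was 11.1 kcal/mol too high.

As for the position of the saddle point, the blind forecast that the transition state would be early does not hold: judged by how far the bond changes have come, the transition state is central.

Do C2-N5 and N9-C6 change together or one after the other? I check each bond on its own. C2-N5 is half changed at 34% of the stretch of the path in which the bonds change, and N9-C6 is half changed at 37% of that stretch. At the transition state, C2-N5 and N9-C6 are about equally far along. The blind forecast that C2-N5 would change before N9-C6 along the path stays open: the calculation does not settle it.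

I go on to the product end of the stretch and look at the same two bonds there. At 97% of the stretch of the path in which the bonds change the electronic energy at B3LYP-D3(BJ)/def2-SVP in the gas phase is 17.6 kcal/mol below the minimum at the reactant end of the path, with C2-N5 at 2.46 Å (bond order 0.05), N9-C6 at 2.43 Å (0.06).

One question remains, the shape of the whole path. The blind forecast that the path would run in one stage holds: the path has a single stage.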